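The ketene `CO[C:9](C)=[C:1]=O` carries a methoxy group and a methyl group on C9, and C1 is the carbonyl carbon next to it. The partner `[CH:4]1=[CH:2]CC1` is a four-membered ring whose double bond joins C2 and C4, each bearing one hydrogen. In the product `CO[C@:9]1(C)[C:1](=O)[C@H:2]2CC[C@H:4]21` a cyclobutanone ring shares the C2-C4 edge with the old ring.

Which bonds must change? C9-C4 forms and C1-C2 forms in the same step. C9-C1 drops to a single bond, and C2-C4 drops to a single bond.

How high would one place the barrier from the structures alone? The forecaster reasoned that methoxy and methyl both push electron density into the ketene, so that C1 should be a weaker electrophile. It reasoned that the two groups also get in the way of the approach. Against this, the forecaster thought that the ring double bond would be high in energy and easy to engage. On balance it expected a barrier on the upper side for additions of this kind.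

What of the reaction energy? The forecaster argued that trading two pi bonds for two sigma bonds should release much energy. It expected the fused bicyclic skeleton and the fully substituted C9 to take back part of that gain.

An energy needs its convention: barriers are counted from the separated molecules; unless something else is named they are given in electronic energy, in the gas phase, at ωB97M-V/def2-TZVP//B3LYP-D3(BJ)/def2-SVP. For the saddle point the calculation finds a barrier in electronic energy above the separated molecules at ωB97M-V/def2-TZVP//B3LYP-D3(BJ)/def2-SVP in the gas phase that comes to 8.7 kcal/mol. The blind forecast of 29.0 kcal/mol for the barrier in electronic energy above the separated molecules at ωB97M-V/def2-TZVP//B3LYP-D3(BJ)/def2-SVP in the gas phase lies 20.3 kcal/mol over the calculated value.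

On the energy of the whole step, the blind forecast of -28.0 kcal/mol for the reaction energy in electronic energy between the separate, relaxed molecules of the two sides at ωB97M-V/def2-TZVP//B3LYP-D3(BJ)/def2-SVP in the gas phase lies 13.0 kcal/mol over the calculated value.

From where else can the climb be counted? The two molecules form a complex on their way, and from that zero the same saddle point has a barrier in electronic energy above the complex of the two partners at ωB97M-V/def2-TZVP//B3LYP-D3(BJ)/def2-SVP in the gas phase that comes to 11.9 kcal/mol. At the level of the geometry itself, counted from the complex of the two partners the barrier in electronic energy at B3LYP-D3(BJ)/def2-SVP in the gas phase is 5.4 kcal/mol higher than counted from the separated molecules. One caution: in a basis of this size each partner borrows the other's basis functions once the two are close, which lowers the complex and the transition state by a few kcal/mol against the separated molecules (basis-set superposition).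

What do other levels make of the same geometries? Side by side, with the saddle point and the minima on both sides kept as optimised at B3LYP-D3(BJ)/def2-SVP, the barrier in electronic energy above the separated molecules in the gas phase comes to 3.8 kcal/mol at B3LYP-D3(BJ)/def2-SVP, 10.0 kcal/mol at B3LYP/6-31G(d), 0.4 kcal/mol at PBE0-D3(BJ)/def2-SVP, 9.9 kcal/mol at ωB97X-D/def2-TZVP and 8.7 kcal/mol at ωB97M-V/def2-TZVP. Against the geometry's own level, in electronic energy in the gas phase, the change from B3LYP-D3(BJ)/def2-SVP to B3LYP/6-31G(d)//B3LYP-D3(BJ)/def2-SVP raises the barrier, counted from the separated molecules, by 6.2 kcal/mol. Another functional goes the other way: in electronic energy in the gas phase, the change from B3LYP-D3(BJ)/def2-SVP to PBE0-D3(BJ)/def2-SVP//B3LYP-D3(BJ)/def2-SVP lowers the barrier, counted from the separated molecules, by 3.4 kcal/mol.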